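In `COC(=O)C[C:5]#[N+:9][S-:4].c1ccc([C:3]#[CH:7])nc1>>COC(=O)C[c:5]1[n:9][s:4][cH:7][c:3]1-c1ccccn1` the bonds that have to be made are C5-C3 and S4-C7, and nothing has to be severed outright: C5-N9 and C3-C7 stay in place as ring bonds of the product. The left partner, `COC(=O)C[C:5]#[N+:9][S-:4]`, is a nitrile sulfide, a chain of C5, N9 and S4 in which C5 and N9 are joined by a triple bond. N9 carries a formal positive charge, and S4, at the end of the chain, carries a formal negative one. C5 bears a methylene group, and that methylene group leads on to the methyl ester. The right partner, `[CH:7]#[C:3]c1ccccn1`, is a terminal alkyne with C3 and C7 joined by a triple bond. C7 carries the alkyne's hydrogen, and C3 is attached to the pyridine ring at the carbon next to the ring nitrogen.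

Each partner offers two ends: C5 and S4 on one side, C3 and C7 on the other. Two pairings of these ends exist, and the product as drawn, `COC(=O)C[c:5]1[n:9][s:4][cH:7][c:3]1-c1ccccn1`, has C5 joined to C3 and S4 joined to C7. Its new ring is five-membered, and walking round it one meets C5, N9, S4, C7 and C3. C5 keeps the methylene group with the ester, C3 keeps the pyridine ring and C7 keeps its hydrogen, so the two substituted carbons are neighbours and the unsubstituted ring carbon stands next to sulfur. The formal charges of the left partner are gone in the product as drawn. The ester group and the pyridine ring carry no labelled atom and come through as substituents. How high is the barrier to this joining, and how far does it differ from one setting of the calculation to another?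

Each number in a solvent rests on single points at the gas-phase geometries, in electronic energy at B3LYP-D3(BJ)/def2-SVP, and is set against the gas phase; the barrier is counted from the complex of the two partners; up to 0.5 kcal/mol counts as about the same. For the pairing drawn, the calculation finds a barrier of 14.8 kcal/mol in the gas phase. With the conductor-like model, acetonitrile lowers the barrier by 0.1 kcal/mol; toluene lowers it by 0.1 kcal/mol: both count as about the same as in the gas phase. With SMD, acetonitrile raises the barrier by 0.2 kcal/mol; toluene raises it by 1.1 kcal/mol: the first counts as about the same as in the gas phase. Between the conductor-like model and SMD the barrier differs most for toluene: by 1.2 kcal/mol, SMD's being the higher. Charges are IAO charges. The labelled atoms as drawn are C5 and N9 of the carbon-nitrogen triple bond, S4 on N9, and C3 and C7 of the carbon-carbon triple bond; at them C5-C3 and S4-C7 form, while C5-N9 and C3-C7 change from triple bonds to ring bonds of the product. The labelled atoms bear about as much charge, whatever its sign, at the transition state as at the reactant end of the path. Take 100 steps computed alike whose labelled atoms bear about as much charge, signs aside, at the transition state: acetonitrile in the conductor-like model lowers the barrier in 47 of them, leaves it about the same in 35 and raises it in 18; this step is among the 35 with about the same barrier; in SMD acetonitrile leaves this step's barrier about the same.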